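Look at the step: `c1ccc(-c2ccccc2[C:4](CC[C@H]2CCCNC2)=[O:8])cc1.[FeH2:6]<-1<-2(<-[C-]#[O+])<-[NH:5](CC[P:3]1(C(C)C)C(C)C)CC[P:7]2(C(C)C)C(C)C>>[FeH+:6]<-1<-2(<-[C-]#[O+])<-[P:7](CC[NH:5]2CC[P:3]1(C(C)C)C(C)C)(C(C)C)C(C)C.c1ccc(-c2ccccc2[C@@H:4](CC[C@H]2CCCNC2)[O-:8])cc1`. Begin at the far end of the ketone, at the piperidine ring, whose ring nitrogen carries a hydrogen. A chain of methylene groups runs from that ring to C4, the carbonyl carbon, which is double-bonded to O8. C4 also sits on a benzene ring with a phenyl group on the neighbouring ring carbon. Now cross to the metal. What sits on Fe6? The ligands on Fe6 at the start include carbon monoxide and an amine pincer with two diisopropylphosphino arms, and the hydrides H6a and H6b complete the set. N5 of that pincer carries H5. At the start the two drawn molecules make up a single complex. What happens here? The step is a hydride transfer from iron to a carbonyl carbon, which gives an ion pair. By the drawing, C4-H6a forms, and Fe6-H6a breaks. OrbMol v2 (a neural network potential) produced the geometries and energies. The complex was taken as a singlet throughout.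

The forecaster saw the structures, the type of step, the method and a remark on the start, and no number. The forecaster read Fe6 as a low-spin centre whose hydride H6a sat opposite H6b and was unusually rich in electrons, with the phosphino arms and the amine outweighing the pull of carbon monoxide. It pictured H5 on the amine holding O8 while C4 took H6a, which promised to ease the growing negative charge and lower the barrier. It rated the ketone as only moderately eager for a hydride, since the phenyl group turned the aryl ring away from the carbonyl and crowded C4, and it thought the piperidine nitrogen could help the alkoxide only at a cost in folding. Separating charges looked expensive, yet it counted the electrostatic hold of the cationic iron and the new carbon-hydrogen bond as repayment, and it settled on a gently uphill step with the alkoxide off the iron. From that uphill step it placed the saddle point central to somewhat late along the path of the hydride.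

Turn now to what the calculation found. OrbMol v2 approximates ωB97M-V/def2-TZVPD; a small network trained at this level on like steps corrected the electronic energies. Zero-point energy is not part of the electronic energies, while a hydrogen moves in this step. Counting starts at the starting form, in gas-phase electronic energy. The step makes a climb of 9.8 kcal/mol to the saddle point. Only one starting arrangement and conformer of the partners was followed. The guess of 10.0 kcal/mol for the barrier lay 0.2 kcal/mol too high. The step ends 7.0 kcal/mol above its start. The forecast of 4.0 kcal/mol for the end minus the start ended up 3.0 kcal/mol too low. From the end you face a return barrier of 2.8 kcal/mol. In one direction, forward or back, the barrier is near the method's error.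

What does the saddle point look like? C4-H6a comes to 1.61 Å at the transition state, and for C4-H6a at the saddle the guess was 1.62 Å, 0.01 Å too long. Fe6-H6a reads 1.68 Å in the transition state, and on Fe6-H6a in the transition structure the forecaster named 1.66 Å, which is 0.02 Å too short. O8···H5 stands at 1.97 Å at the saddle, while N5-H5 is 1.03 Å in the transition structure. At the saddle point O8-C4 stands at 1.25 Å. Fe6-N5 is 2.07 Å at the transition state, and Fe6-P3 comes to 2.20 Å in the transition state. Fe6-P7 reads 2.22 Å in the transition state, and Fe6-H6b comes to 1.53 Å in the transition structure.

And at the end? The step ends at an ion pair, in which O8 is held by H5 on N5. Though it is not drawn, at the end H6a is still held by Fe6 as well. No bond lengths are given for the start and the end, as too few were checked.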